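The question asks which bonds change in the step `CN(C)C(=O)[C:9]#[C:4][CH2:3][O:7][CH:5]=[CH2:6]>>CN(C)C(=O)[C:9]([CH2:6][CH:5]=[O:7])=[C:4]=[CH2:3]` and what its barrier is in two kinds of calculation. The dimethylamide group sits on C9, one end of the alkyne C9-C4: its carbonyl carbon is bonded directly to C9, and its nitrogen bears two methyl groups. C4, the other alkyne carbon, is bonded to the methylene carbon C3. C3 bears the ether oxygen O7, and O7 bears a vinyl group, with C5 as the inner carbon carrying one hydrogen and C6 as the terminal methylene carbon. The six reacting atoms thus lie along one open chain, C9, C4, C3, O7, C5 and C6, with the dimethylamide group on its C9 end. The step drawn here, read from left to right, is a propargyl Claisen-type [3,3]-sigmatropic rearrangement to an allene. C6-C9 forms, joining the terminal vinyl carbon to the alkyne carbon that bears the dimethylamide group. O7-C3 breaks, parting the ether oxygen from the methylene carbon. Along the chain, C5-O7 rises to a double bond and C6-C5 drops to a single bond. C3-C4 rises to a double bond, and C4-C9 goes from a triple bond to a double bond. At the saddle point the reacting atoms form a ring of six atoms. In the product the allene runs over C9, C4 and C3, with C3 as its methylene end. C9 now bears the dimethylamide group and the methylene carbon C6, and C6 is bonded to C5, now an aldehyde carbon with O7 as its carbonyl oxygen. Geometries from B3LYP-D3(BJ)/def2-SVP; on them electronic energies in the gas phase, barriers from the reactant at its lowest located minimum. 33.4 kcal/mol at B3LYP/def2-SVP, 29.0 kcal/mol at B3LYP-D3(BJ)/def2-SVP: this step's barrier moves by -4.4 kcal/mol between the two. The class's own record, 112 steps computed alike: a median move of -2.3 kcal/mol, eight of ten from -3.9 kcal/mol to -1.1 kcal/mol: this step lies under the lower end of that span. The barrier at B3LYP/def2-SVP with the class's median added came within 1.6 kcal/mol of the barrier at B3LYP-D3(BJ)/def2-SVP in eight of ten or more of these steps: allow for as much on a next step of the class. For this step the sum is 31.1 kcal/mol and the barrier at B3LYP-D3(BJ)/def2-SVP 29.0 kcal/mol: 2.1 kcal/mol apart, outside the allowance; without the median added the miss is 4.4 kcal/mol; this step is one of the 112 steps counted.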